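We start with the ring of five reacting atoms at the saddle point, and to find those atoms we write the step on the board: `C/[N+:5]([O-:3])=[CH:9]/c1ccc(Cl)cc1.c1coc([C:4]#[CH:2])c1>>C[N:5]1[O:3][C:4](c2ccco2)=[CH:2][C@H:9]1c1ccc(Cl)cc1`. Reading round the ring, we have C9, which carries the chlorophenyl group, then N5 with its methyl group, then O3, then C4, which carries the furan ring, and then C2, the terminal alkyne carbon with its hydrogen. Two bonds form, C9-C2 and O3-C4. As drawn, C9-N5 drops to a single bond and C2-C4 drops to a double bond.

The step drawn here, read from left to right, is a 1,3-dipolar cycloaddition of a nitrone to an alkyne.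

The saddle point and the minima on both sides are optimised at B3LYP-D3(BJ)/def2-SVP, and every other level on our board is a single point on those geometries. How high is the barrier at the geometry's own level? What number does each other level write in its place, and what does each write for the reaction energy? We take these questions one at a time.

Unless something else is named, barriers are counted from the separated molecules and given in electronic energy, in the gas phase, at B3LYP-D3(BJ)/def2-SVP. For the saddle point itself, the calculation gives an 11.0 kcal/mol barrier at B3LYP-D3(BJ)/def2-SVP in the gas phase, in electronic energy, above the separated molecules. For the step from end to end, we write down a reaction energy of -45.2 kcal/mol at B3LYP-D3(BJ)/def2-SVP in the gas phase, in electronic energy, between the separate, relaxed molecules of the two sides.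

Now we go through the other levels, one functional after another. Two of them, B3LYP/def2-SVP and ωB97X-D/def2-SVP, keep the basis set of the geometry's level, and we take them in that order.

The first column on the board holds an 18.9 kcal/mol barrier at B3LYP/def2-SVP//B3LYP-D3(BJ)/def2-SVP in the gas phase, in electronic energy, above the separated molecules. As a shift, in electronic energy in the gas phase, the change from B3LYP-D3(BJ)/def2-SVP to B3LYP/def2-SVP//B3LYP-D3(BJ)/def2-SVP raises the barrier, counted from the separated molecules, by 7.9 kcal/mol. Beneath it we write a reaction energy of -38.7 kcal/mol at B3LYP/def2-SVP//B3LYP-D3(BJ)/def2-SVP in the gas phase, in electronic energy, between the separate, relaxed molecules of the two sides.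

The second column opens with a 13.2 kcal/mol barrier at ωB97X-D/def2-SVP//B3LYP-D3(BJ)/def2-SVP in the gas phase, in electronic energy, above the separated molecules. As a shift, in electronic energy in the gas phase, the change from B3LYP-D3(BJ)/def2-SVP to ωB97X-D/def2-SVP//B3LYP-D3(BJ)/def2-SVP raises the barrier, counted from the separated molecules, by 2.2 kcal/mol. The end of the step stands at a reaction energy of -52.0 kcal/mol at ωB97X-D/def2-SVP//B3LYP-D3(BJ)/def2-SVP in the gas phase, in electronic energy, between the separate, relaxed molecules of the two sides.

Now we leave that basis set. Three levels remain: PBE0-D3(BJ)/def2-TZVP, ωB97M-V/def2-TZVP and M06-2X/6-311+G(d,p).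

On the same geometries, the calculation returns a 13.6 kcal/mol barrier at PBE0-D3(BJ)/def2-TZVP//B3LYP-D3(BJ)/def2-SVP in the gas phase, in electronic energy, above the separated molecules. On the board, in electronic energy in the gas phase, the change from B3LYP-D3(BJ)/def2-SVP to PBE0-D3(BJ)/def2-TZVP//B3LYP-D3(BJ)/def2-SVP raises the barrier, counted from the separated molecules, by 2.6 kcal/mol. Under it goes a reaction energy of -47.4 kcal/mol at PBE0-D3(BJ)/def2-TZVP//B3LYP-D3(BJ)/def2-SVP in the gas phase, in electronic energy, between the separate, relaxed molecules of the two sides.

The next column holds a 15.2 kcal/mol barrier at ωB97M-V/def2-TZVP//B3LYP-D3(BJ)/def2-SVP in the gas phase, in electronic energy, above the separated molecules. Written as a shift, in electronic energy in the gas phase, the change from B3LYP-D3(BJ)/def2-SVP to ωB97M-V/def2-TZVP//B3LYP-D3(BJ)/def2-SVP raises the barrier, counted from the separated molecules, by 4.2 kcal/mol. For the whole step, we note a reaction energy of -48.3 kcal/mol at ωB97M-V/def2-TZVP//B3LYP-D3(BJ)/def2-SVP in the gas phase, in electronic energy, between the separate, relaxed molecules of the two sides.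

The last column on the board starts with a 15.6 kcal/mol barrier at M06-2X/6-311+G(d,p)//B3LYP-D3(BJ)/def2-SVP in the gas phase, in electronic energy, above the separated molecules. Once more as a shift, in electronic energy in the gas phase, the change from B3LYP-D3(BJ)/def2-SVP to M06-2X/6-311+G(d,p)//B3LYP-D3(BJ)/def2-SVP raises the barrier, counted from the separated molecules, by 4.6 kcal/mol. We close the column with a reaction energy of -46.3 kcal/mol at M06-2X/6-311+G(d,p)//B3LYP-D3(BJ)/def2-SVP in the gas phase, in electronic energy, between the separate, relaxed molecules of the two sides.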